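`C/[N+:5]([O-:8])=[N:9]/c1ccccc1.C[C:6]#[C:7]C`

Student: If I change the group on N9 from phenyl to methyl, what happens in the reaction with `CC#CC`?

Tutor: What exactly does one group on N9 do to the barrier of this step, and to the bonds at its transition state? Let us start from the drawings, with nothing computed yet. The phenyl member is `C/[N+:5]([O-:8])=[N:9]/c1ccccc1.C[C:6]#[C:7]C>>C[N:5]1[O:8][C:7](C)=[C:6](C)[N:9]1c1ccccc1`, and the methyl member is `C/[N:9]=[N+:5](/C)[O-:8].C[C:6]#[C:7]C>>C[N:9]1[N:5](C)[O:8][C:7](C)=[C:6]1C`. Read the labels across each arrow. In both, N9 takes up a new bond to C6 and O8 a new bond to C7, and a ring of five atoms closes: N5, O8, C7, C6 and N9. N9-N5 drops to a single bond and C6-C7 drops to a double bond. The methyl group on N5 and the two methyl groups of `CC#CC` stand in both reactions. The one thing that differs is the group on N9: phenyl in `C/[N+]([O-])=N/c1ccccc1`, methyl in `C/N=[N+](/C)[O-]`.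

Where does that group sit? Directly on a reacting atom. N9 is one end of N9-C6, a bond that forms, and it is also an end of N9-N5. O8 lies two bonds away from N9, through N5.

That leaves several questions open. Does a change on N9 move the barrier at all, and in which direction? Does it touch N9-C6 alone, or O8-C7 too? Does it reach the charges on the reacting atoms, or the energy of the product?

To talk about energies we need a convention: unless something else is named, an energy here is an electronic energy at ωB97M-V/def2-TZVP on geometries from B3LYP-D3(BJ)/def2-SVP in the gas phase, and a barrier is counted from the separated molecules. Taking the barrier now, from the methyl member to the phenyl member the barrier in electronic energy above the separated molecules at ωB97M-V/def2-TZVP//B3LYP-D3(BJ)/def2-SVP in the gas phase goes down by 2.7 kcal/mol, from 29.2 kcal/mol to 26.5 kcal/mol.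

Next comes the transition state of each member, one bond at a time, and for that we need a second convention: bond orders are Wiberg bond orders in the IAO basis and charges are IAO charges, at B3LYP-D3(BJ)/def2-SVP. The group stands on N9. The next bond to ask about is N9-C6, and then O8-C7. How do these two stand against each other in the phenyl member? At the transition state of the phenyl member, O8-C7 and N9-C6 are about equally far along. And across the pair, what of the forming bonds and the charges on the four atoms that take them up? The two members are about the same in the mean share of their change in bond order that the two forming bonds have made, the charge on N9, the charge on O8, the charge on C6, the charge on C7 and the synchronicity, all at the transition state.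

Where along the path does each saddle point lie? The transition state is early in both members.

Where does the step end? For the two sides of each reaction, the reaction energy in electronic energy between the separate, relaxed molecules of the two sides at ωB97M-V/def2-TZVP//B3LYP-D3(BJ)/def2-SVP in the gas phase for the phenyl member, -35.0 kcal/mol, is lower than that for the methyl member, -32.5 kcal/mol.

A second reading of the two barriers closes the answer: the barrier in electronic energy above the separated molecules at B3LYP-D3(BJ)/def2-SVP in the gas phase for the methyl member, 24.1 kcal/mol, is higher than that for the phenyl member, 21.8 kcal/mol.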